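`[CH-:6]=[NH2+:9].C/C=C(/C)[CH2:7]C`

On C6 sit one hydrogen and a nitrogen, N9, which itself bears two hydrogens; at the other reacting atom, C7, stand a methyl group, an alkene carbon, H7 and a second hydrogen: `[CH-:6]=[NH2+:9].C/C=C(/C)[CH2:7]C>>C/C=C(/C)[CH:7](C)[CH2:6][NH2:9]`. What is called its class here: steps of two public data sets, computed anew, whose bonds form, break and change in order between the same elements and in the same pattern as this one's. The small partner, `[CH-:6]=[NH2+:9]`, has just two heavy atoms. C6 and N9 are joined by a drawn double bond, with a formal minus charge on C6 and a formal plus charge on N9, and the molecule carries no net charge. C6 has two neighbours as drawn, its hydrogen and N9. The other partner, `C/C=C(/C)[CH2:7]C`, is an open-chain alkene of six carbons with no heteroatom. C7 is the methylene carbon of its ethyl group. The alkene carbon attached to C7 also bears a methyl group, and the other alkene carbon bears a methyl group and a hydrogen. The carbon-carbon double bond is drawn the same on both sides of the arrow. Two bonds form in this step, C6-H7 and C6-C7, and one breaks, C7-H7. H7 passes from C7 to C6, and C6 and C7 end up bonded to each other. C6-N9 drops to a single bond. At the saddle point C6, C7 and H7 form a three-membered ring, and C6-N9 lies outside that ring. In the product, `C/C=C(/C)[CH:7](C)[CH2:6][NH2:9]`, C6 is a methylene carbon bearing the former H7 and its original hydrogen, N9 belongs to a neutral amino group, C7 keeps one hydrogen, and neither formal charge remains. Gas phase, electronic energies, barriers from the separated molecules; the geometries come from B3LYP-D3(BJ)/def2-SVP. The barrier of this step: 19.6 kcal/mol at M06-2X/def2-TZVP; 21.9 kcal/mol at ωB97M-V/def2-TZVP; the move, +2.3 kcal/mol. Among the 48 steps of its class computed alike the median move is +1.0 kcal/mol; between +0.1 kcal/mol and +1.9 kcal/mol lie eight of ten: this step lies over the upper end of that span. What to allow for on a next step of this class computed alike: 0.9 kcal/mol around the barrier at M06-2X/def2-TZVP with the class's median added, as in eight of ten or more of these steps. This step's own sum, 20.6 kcal/mol, misses its barrier at ωB97M-V/def2-TZVP by 1.3 kcal/mol: more than the allowance; taken as it is, the barrier at M06-2X/def2-TZVP misses that at ωB97M-V/def2-TZVP by 2.3 kcal/mol; this step is one of the 48 steps counted.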